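`[Cl:9][C:4][Cl:5].CC(C)(C1OCCO1)[C:7]#[CH:3]>>CC(C)(C1OCCO1)[C:7]1=[CH:3][C:4]1([Cl:9])[Cl:5]`

`[Cl:9][C:4][Cl:5].CC(C)(c1ccc(Br)cc1)[C:7]#[CH:3]>>CC(C)(c1ccc(Br)cc1)[C:7]1=[CH:3][C:4]1([Cl:9])[Cl:5]`

Taken from left to right as drawn, each of the two reactions is an addition of a singlet carbene to an alkyne (a cyclopropene forms).

One swap separates these two: the group on the quaternary carbon is a 1,3-dioxolan-2-yl group in the 1,3-dioxolan-2-yl member and a 4-bromophenyl group in the 4-bromophenyl member. Left-hand side, both members: two separate molecules. One is the carbene, C4 carrying the two chlorines Cl9 and Cl5 and nothing else. The other is a terminal alkyne, with C3 as the hydrogen-bearing end and C7 as the inner alkyne carbon. Right-hand side, both members: one molecule, a cyclopropene. Its ring atoms are C3, C4 and C7, and C4 now carries both chlorines.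

Bonds, same for both members: C4-C3 and C4-C7 form, and these are the two bonds the right-hand side has that the left-hand side lacks. C3-C7 is drawn triple on the left and double on the right. No drawn bond is gone.

Now the swapped group. The quaternary carbon is bonded to C7 and carries two methyl groups plus the swapped group, which therefore sits two bonds away from C7 on both sides of the arrow. In the 1,3-dioxolan-2-yl member the attachment point is the ring carbon between the two oxygens of a saturated five-membered ring. In the 4-bromophenyl member it is a benzene ring carbon, with bromine para to it.

Neither kind of energy has structures of its own: structures and harmonic frequencies are those of B3LYP-D3(BJ)/def2-SVP; the four reaction energies are computed at B3LYP-D3(BJ)/def2-SVP for the gas phase; for both members the reaction energy is taken between the separate, relaxed molecules of the two sides, right-hand side less left-hand side; two reaction energies within 1.0 kcal/mol of each other are too close to call; otherwise the more negative one is named as the lower; the zero-point-corrected energy of a molecule is its electronic energy together with what its harmonic vibrations hold at absolute zero.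

In electronic energy, -76.3 kcal/mol is computed as the reaction energy of the 1,3-dioxolan-2-yl member, -74.1 kcal/mol as that of the 4-bromophenyl member; the two differ by 2.2 kcal/mol, with the 1,3-dioxolan-2-yl member the lower.

The 1,3-dioxolan-2-yl member has a reaction energy of -72.7 kcal/mol in the zero-point-corrected energy, the 4-bromophenyl member one of -70.4 kcal/mol: the 1,3-dioxolan-2-yl member is lower in reaction energy by 2.3 kcal/mol.

The difference, the 4-bromophenyl member's reaction energy less the 1,3-dioxolan-2-yl member's, is what a formal exchange would cost or give: the 4-bromophenyl member's reaction forwards together with the 1,3-dioxolan-2-yl member's backwards.

From electronic energy to the zero-point-corrected energy, +3.6 kcal/mol is the shift of the 1,3-dioxolan-2-yl member's reaction energy and +3.7 kcal/mol that of the 4-bromophenyl member's; the difference between the two changes by 0.1 kcal/mol, from +2.2 kcal/mol to +2.3 kcal/mol.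

The count for this class covers 249 pairs built from 147 reactions: by size, reaction energies shift by 3.7 kcal/mol in the median and differences change by 0.1 kcal/mol; eight in ten differences change by no more than 0.2 kcal/mol; for the 101 pairs that can be ranked in electronic energy, the ranking in the zero-point-corrected energy is the same in 96, reversed in none and too close to call in 5; this pair was itself counted for the class.

Given a further pair from this class, the difference in electronic energy is kept as the estimate in the zero-point-corrected energy, with 0.2 kcal/mol either way covering eight cases out of ten; the lower member stays the lower in 96 of 101 pairs that can be ranked; single reaction energies are shifted at least twice as much, 3.7 kcal/mol against 0.1 kcal/mol in the median; agreement between the two settings is counted; the accuracy of the harmonic treatment is a separate matter.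

In this pair the difference changes by 0.1 kcal/mol, within the rule's 0.2 kcal/mol; in electronic energy as in the zero-point-corrected energy, the lower reaction energy belongs to the 1,3-dioxolan-2-yl member.

How often such an estimate holds was counted on some computed cases of the class; for further cases it may hold less often.

On the same geometries the more reliable ωB97M-V/def2-TZVP gives electronic reaction energies of -69.5 kcal/mol for the 1,3-dioxolan-2-yl member and -67.9 kcal/mol for the 4-bromophenyl member.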